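`O=[C:7]=[C:8](Cl)Cl.CC(C)(Cl)[C:9]#[CH:6]`

The bonds we have to make are C8-C9 and C7-C6, so let us put the whole step on the board: `O=[C:7]=[C:8](Cl)Cl.CC(C)(Cl)[C:9]#[CH:6]>>CC(C)(Cl)[C:9]1=[CH:6][C:7](=O)[C:8]1(Cl)Cl`. As drawn, from left to right, this step is a [2+2] cycloaddition of a ketene with an alkyne to a cyclobutenone.

Let us read the drawing atom by atom. C7 carries the oxygen and C8 carries two chlorines. On the other partner, C6 carries a hydrogen, and C9 carries a carbon with two methyl groups and a chlorine. No bond is broken in the drawing. C8-C7 drops to a single bond and C6-C9 drops to a double bond. C7 keeps its oxygen as a carbonyl group. C8, C9, C6 and C7 close a four-membered ring, with the double bond between C9 and C6.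

The saddle point and the minima on both sides are optimised at B3LYP-D3(BJ)/def2-SVP, and every other level we use is a single point on those structures. How high is the saddle point on the way to this ring? And how far does that number differ from level to level?

We write our convention at the top of the board: energies are given in electronic energy at B3LYP-D3(BJ)/def2-SVP in the gas phase and a barrier is counted from the separated molecules, unless something else is named.

We hold the structures as they are and turn to the single points. With B3LYP-D3(BJ)/def2-SVP as the reference, M06-2X/6-311+G(d,p)//B3LYP-D3(BJ)/def2-SVP gives a barrier, counted from the separated molecules, that is 4.4 kcal/mol higher, in electronic energy in the gas phase. We write the next single point beside it, and with B3LYP-D3(BJ)/def2-SVP as the reference, PBE0-D3(BJ)/def2-TZVP//B3LYP-D3(BJ)/def2-SVP moves the barrier, counted from the separated molecules, by no more than 0.2 kcal/mol, in electronic energy in the gas phase: the two values count as about the same.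

Now we write up the barriers themselves, starting from the level of the geometry: one set of structures, the saddle point and the minima on both sides as optimised at B3LYP-D3(BJ)/def2-SVP, gives a barrier in electronic energy above the separated molecules in the gas phase of 8.7 kcal/mol at B3LYP-D3(BJ)/def2-SVP, 13.1 kcal/mol at M06-2X/6-311+G(d,p) and 8.5 kcal/mol at PBE0-D3(BJ)/def2-TZVP.

What about the two ends of the arrow, the open molecules on the left and the ring on the right? The calculation has a reaction energy that comes to -61.4 kcal/mol between the separate, relaxed molecules of the two sides, in electronic energy at B3LYP-D3(BJ)/def2-SVP in the gas phase. Next on the board stands a reaction energy that comes to -58.1 kcal/mol between the separate, relaxed molecules of the two sides, in electronic energy at M06-2X/6-311+G(d,p)//B3LYP-D3(BJ)/def2-SVP in the gas phase. The last entry in our column is a reaction energy that comes to -62.5 kcal/mol between the separate, relaxed molecules of the two sides, in electronic energy at PBE0-D3(BJ)/def2-TZVP//B3LYP-D3(BJ)/def2-SVP in the gas phase.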